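The forecaster saw the drawn structures, the bonds that change, the level and the medium, and no number of the calculation. The reaction is `C[NH:3][CH3:1]>>[H]/[C-:1]=[NH+:3]/C.[H][H]`. The reactant `C[NH:3][CH3:1]` carries two methyl groups on one nitrogen, N3, and only one of these methyl carbons, C1, takes part. As drawn, C1-H1a breaks, C1-H1b breaks and H1a-H1b forms. Both departing hydrogens sit on the same carbon, so the reacting atoms C1, H1a and H1b make up a ring of three atoms. What remains is `[H]/[C-:1]=[NH+:3]/C`, in which C1 keeps one hydrogen and N3 and bears a formal negative charge, N3 bears a formal positive charge, and the bond between them is drawn double. The other product is `[H][H]`.

From these structures the forecaster reasoned that the new bond between the two hydrogens would form appreciably only once both bonds from carbon to hydrogen had been stretched a great deal. It reasoned further that the lone pair on nitrogen could help only once C1 had taken up the geometry of the product. The barrier was therefore expected to be very high. The forecaster pictured an unsymmetrical saddle point, in which H1b would be the hydrogen more advanced in leaving and would sit at a long distance from C1. H1a was expected to remain partly bonded to C1 while moving toward H1b. The forecaster judged that such a saddle point would look like the products and should therefore be late.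

The geometry comes before the energy. In the optimised reactant the two bonds start out as C1-H1a at 1.10 Å at the reactant end of the path and C1-H1b at 1.11 Å. The saddle point, marked by a single imaginary frequency of 1010i cm-1, has C1-H1a at 1.26 Å at the transition state. For this bond, the forecast of 1.45 Å for C1-H1a is 0.19 Å longer than the calculated value. The second hydrogen is found with C1-H1b at 1.87 Å. The forecast of 1.72 Å for C1-H1b is 0.15 Å shorter than the calculated value and counts as a hit. Between the two hydrogens the optimised structure shows H1a-H1b at 0.99 Å, and the separated molecule at the far side of the path has H1a-H1b at 0.77 Å at the product end of the path.

The height of the saddle point is the next question. Throughout, the level is M06-2X/def2-TZVP//B3LYP-D3(BJ)/def2-SVP in the gas phase and the energies are given in electronic energy, unless something else is named; a barrier is counted from the minimum at the reactant end of the path. The climb out of the amine comes out as a barrier in electronic energy above the minimum at the reactant end of the path at M06-2X/def2-TZVP//B3LYP-D3(BJ)/def2-SVP in the gas phase that comes to 85.8 kcal/mol. Regarding this height, the blind forecast of 82.0 kcal/mol for the barrier in electronic energy above the minimum at the reactant end of the path at M06-2X/def2-TZVP//B3LYP-D3(BJ)/def2-SVP in the gas phase lies 3.8 kcal/mol under the calculated value. The products are reached with a reaction energy of 64.9 kcal/mol in electronic energy between the minima at the two ends of the path at M06-2X/def2-TZVP//B3LYP-D3(BJ)/def2-SVP in the gas phase.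

How far the bonds have come at the saddle point is read from bond orders, and here the charges are IAO charges and the bond orders are of Wiberg's kind, in the IAO basis, at B3LYP-D3(BJ)/def2-SVP. The two bonds from carbon to hydrogen retain a C1-H1a bond order of 0.59 at the transition state and a C1-H1b bond order of 0.46, while the hydrogens share an H1a-H1b bond order of 0.37. The link from carbon to nitrogen shows a C1-N3 bond order of 1.43. In terms of progress, C1-H1a stands at 40% of its change in bond order, C1-H1b stands at 52% of its change in bond order and H1a-H1b stands at 38% of its change in bond order. Over all of them, the three forming and breaking bonds have made 43% of their change in bond order on average. Along the path the bonds change in one stage, and the analysis assigns a synchronicity of 0.90 at the transition state. As to where the saddle point lies on the path, the blind forecast that the transition state would be late does not hold: the transition state is central.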